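`COC(=O)C[N+:6](=[CH2:9])[O-:7].N#CC[CH:8]=[CH2:2]>>COC(=O)C[N:6]1[CH2:9][CH2:2][C@@H:8](CC#N)[O:7]1`

`CC[N+:6](=[CH2:9])[O-:7].N#CC[CH:8]=[CH2:2]>>CC[N:6]1[CH2:9][CH2:2][C@@H:8](CC#N)[O:7]1`

Read from left to right, both reactions drawn here are of one class: each is a 1,3-dipolar cycloaddition of a nitrone to an alkene.

The single change between the two structures is the group on N6: the (methoxycarbonyl)methyl member carries a methylene linked to a methyl ester there, and the ethyl member carries an ethyl group. Everything else in the two drawings is identical. In each nitrone, N6 bears a formal positive charge and is double-bonded to the methylene carbon C9 and single-bonded to O7, which bears a formal negative charge. The alkene partner has a terminal double bond, C2-C8, with a cyanomethyl group on C8 and two hydrogens on C2. Two bonds form: C9-C2 and O7-C8. C9-N6 drops to a single bond, and C2-C8 drops to a single bond. Every atom stays attached to its drawn neighbours, and O7 remains bonded to N6. The varied group sits directly on N6, the atom whose double bond is reduced, and next to C9 and O7, the two dipole atoms that take on new bonds. In the (methoxycarbonyl)methyl member, the ester carbonyl stands one methylene away from N6. Each product is a neutral isoxazolidine, a saturated ring of five atoms running N6, C9, C2, C8, O7, with the cyanomethyl group on C8 and the varied group on N6.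

All barriers here come from one level, B3LYP-D3(BJ)/def2-SVP, in the gas phase; no lower barrier is named where the two lie within 1.0 kcal/mol; the geometries come from B3LYP-D3(BJ)/def2-SVP for both kinds of energy, the harmonic frequencies from the same level; both members' barriers are counted from the separated molecules; zero-point-corrected means that the zero-point energy of the harmonic vibrations is added to the electronic energy. The members are compared by their endo transition states, and the exo ones are left out.

In electronic energy, the (methoxycarbonyl)methyl member has a barrier of 2.3 kcal/mol and the ethyl member one of 5.7 kcal/mol, a gap of 3.4 kcal/mol with the (methoxycarbonyl)methyl member as the lower.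

The (methoxycarbonyl)methyl member's barrier stands at 4.0 kcal/mol and the ethyl member's at 7.3 kcal/mol in the zero-point-corrected energy: the (methoxycarbonyl)methyl member has the lower one, by 3.3 kcal/mol.

Between electronic energy and the zero-point-corrected energy the two barriers move by +1.7 kcal/mol (the (methoxycarbonyl)methyl member) and +1.6 kcal/mol (the ethyl member); the ethyl member's barrier less the (methoxycarbonyl)methyl member's makes a gap of +3.4 kcal/mol before the change and of +3.3 kcal/mol after, a move of 0.1 kcal/mol.

With 161 pairs of 208 reactions of this class counted, barriers move by 1.6 kcal/mol in the median, gaps by 0.2 kcal/mol, each taken without its sign; in eight of ten pairs the gap moves by 0.4 kcal/mol at most; 97 of the pairs have a gap that is called in electronic energy: in the zero-point-corrected energy the order is kept in 88 of these, turned round in none and too close to call in 9; the count holds this pair too.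

For a further pair of this class, the gap in the zero-point-corrected energy is estimated as the gap in electronic energy, plus or minus 0.4 kcal/mol in eight cases of ten; a single barrier is another matter: its median move, 1.6 kcal/mol, is at least twice the gap's, 0.2 kcal/mol; how true the harmonic treatment is lies outside these numbers.

For this pair the gap's move is 0.1 kcal/mol: within the 0.4 kcal/mol of eight in ten; and the order stands: the lower barrier is the (methoxycarbonyl)methyl member's in electronic energy and in the zero-point-corrected energy.

How often such an estimate holds was counted on some computed cases of the class; for further cases it may hold less often.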